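Bonds to make and break, by label, for `[cH:3]1[cH:10][n:6][n:2][cH:11][n:5]1.CC(C)[C:8](C)=[CH2:1]>>CC(C)[C@@:8]1(C)[C@H:11]2[N:2]=[N:6][C@H:10]([CH:3]=[N:5]2)[CH2:1]1`.

As drawn, from left to right, this step is a Diels-Alder reaction of an azine with an alkene.

Two bonds form: C10-C1 and C11-C8. Nothing breaks outright, and the other seven bonds on my list change order. The azine is a six-membered ring that runs C3, C10, N6, N2, C11, N5 and back to C3. Three ring atoms are carbons, each bearing one hydrogen, and three are nitrogens, with N6 and N2 bonded to each other and N5 on its own between C11 and C3. The two reacting ring carbons, C10 and C11, stand para to each other: C10 has C3 and N6 as neighbours, C11 has N2 and N5. The ring carries no substituent. The alkene has a methylene end, C1, double-bonded to C8, and C8 bears a methyl group and an isopropyl group and no hydrogen. So C10 bonds to the end with two hydrogens, and C11 bonds to the end with the two alkyl groups.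

Inside the ring, C10-N6, N2-C11, C3-C10 and C11-N5 each drop to a single bond. N6-N2 rises to a double bond, and C3-N5 rises to a double bond. On the alkene side, C1-C8 drops to a single bond.

The product is bicyclic: C10 and C11 are bridgeheads, linked by three two-atom bridges, N6-N2, C3-N5 and C1-C8. Each bridgehead keeps its hydrogen, and C8 now bears C1, C11, the methyl group and the isopropyl group.

Electronic energies in the gas phase, barriers from the separated molecules; both levels on geometries from B3LYP-D3(BJ)/def2-SVP.

The barrier of this step: 29.5 kcal/mol at B3LYP/def2-SVP; 18.2 kcal/mol at B3LYP-D3(BJ)/def2-SVP; the move, -11.3 kcal/mol.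

The 221 steps of its class computed alike show -10.9 kcal/mol in the median for that change, eight of ten between -12.2 kcal/mol and -9.5 kcal/mol: this step lies inside that span.

What to allow for on a next step of this class computed alike: 1.4 kcal/mol around the barrier at B3LYP/def2-SVP with the class's median added, as in eight of ten or more of these steps.

For this step too the sum came within the allowance: 18.6 kcal/mol, 0.4 kcal/mol from its barrier at B3LYP-D3(BJ)/def2-SVP.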